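We start at the reactant end of the path, before any bond has started to change, with the reaction as drawn: `CC(C)[C:6](/[CH:3]=[CH:7]\[CH:9]=[CH2:5])=[O:1]>>CC(C)[C:6]1=[CH:3][CH:7]=[CH:9][CH2:5][O:1]1`. The step drawn here, read from left to right, is a 6 pi electrocyclic ring closure.

Take the left-hand side atom by atom, as you take any scheme in a notebook. It is an open-chain ketone, with an isopropyl group on one side of the carbonyl carbon and a conjugated diene on the other. O1 is the carbonyl oxygen, doubly bonded to C6 and carrying nothing else. C6 has three neighbours: O1, the isopropyl group and C3. From C3 the chain runs on through C7 and C9 to C5. C3 and C7 share a double bond, C7 and C9 share a single bond, and C9 and C5 share a double bond. The double bond between C3 and C7 is drawn cis, with C6 and C9 on the same side of it. C3, C7 and C9 each carry one hydrogen, and C5 is a methylene end with two hydrogens.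

Now the right-hand side. The two ends of the chain have met, and C5 is bonded to O1. The product is a ring of six atoms: O1, C6, C3, C7, C9 and C5. One bond forms, C5-O1, and the step breaks none. The other five bonds of the ring each change order. C6-O1 drops to a single bond, so the carbonyl group is gone. C3-C6 rises to a double bond. C7-C3 drops to a single bond. C9-C7 rises to a double bond. C5-C9 drops to a single bond.

No hydrogen moves in this step. C5 keeps its two hydrogens and becomes a ring methylene between O1 and C9. C3, C7 and C9 keep one hydrogen each. The isopropyl group is the one substituent on the chain. It stays on C6, which in the product is bonded to O1 in the ring and doubly bonded to C3. The two double bonds of the ring, C3-C6 and C9-C7, are joined through C7-C3, so the product holds a diene inside the ring, with O1 attached at one end of it.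

At B3LYP-D3(BJ)/def2-SVP in the gas phase: electronic energies, counted from the minimum at the reactant end of the path; a bond's progress is the share made of its change in Wiberg bond order between the path's two ends. The step has a barrier of 16.7 kcal/mol and a reaction energy of -4.3 kcal/mol. At the saddle point C5-O1 measures 1.97 Å (bond order 0.38). The 174 steps of its class, computed alike, have a median of 40% for how far the forming bond has come at the saddle point, and eight of ten lie between 37% and 41%; here it is 38%: this step lies at the lower edge of that span, within a point of its end. Halved at the median of their reaction energies, -22.7 kcal/mol, these steps show a median of 41% at the saddle points of the more downhill half and of 39% in the other half: 2 points apart, the more downhill half the further along, but step by step the tie is weak (a correlation of -0.45 between reaction energy and progress; short of -0.50): in this class the two halves do not part clearly; this step is of the less downhill half. Its class beside two others computed alike, in the order of their median reaction energies; each gives that median and the median of how far the bonds have come at the saddle points: 205 steps of the kind a 1,3-dipolar cycloaddition of a nitrile sulfide to an alkyne: -75.4 kcal/mol, 18%; this step's own class, 174 steps: -22.7 kcal/mol, 40%; 34 steps of the kind a Nazarov cyclisation: -2.8 kcal/mol, 45%. A next step of this step's class has 3 points to allow for around the class's median: eight of ten or more of its steps keep within that.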